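Look at the step in front of you: `[H]/N=[C:8]1\[CH2:6][C:7]1(OC)[O:3]C>>[H]/N=[C:8](\[O:3]C)[C:7](OC)=[CH2:6]`. What sits on the reacting atoms? C8 carries the imine nitrogen with its hydrogen, C7 next to it carries two methoxy groups, and C6 is a methylene joined to both. The bonds that change in this step: a carbon-oxygen bond forms, a carbon-carbon bond breaks, a carbon-oxygen bond breaks and a carbon-carbon single bond becomes a double bond; the members of its class, steps that start from one molecule, drawn from two public data sets and recomputed here, share this pattern. In the steps of one class the same bonds change and the same ones share an atom; the members have at most 10 non-hydrogen atoms.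

Now take the bonds, and begin with the skeleton. The reactant is a three-membered ring of carbon atoms, and the imine double bond stands outside that ring. Which oxygen takes part? You follow O3, the oxygen of one methoxy group, with its methyl attached. C7-O3 breaks and C8-O3 forms: that methoxy group passes from C7 across to C8. Where does the ring open? C8-C6 breaks, which leaves C6 attached to C7 alone. C7-C6 rises to a double bond. What do the reacting atoms look like at the saddle point? There C6, C7, C8 and O3 form a ring of four atoms. The product is an open chain: C8 now bears O3 beside the imine nitrogen, C7 bears the other methoxy group, and C6 has become a methylene end.

Barriers from the minimum at the reactant end of the path, in electronic energy, in the gas phase, on geometries optimised at B3LYP-D3(BJ)/def2-SVP. From B3LYP/def2-SVP to B3LYP-D3(BJ)/def2-SVP this step's barrier goes from 63.1 kcal/mol to 63.3 kcal/mol: by +0.2 kcal/mol. The class's own record, 343 steps computed alike: a median move of -0.1 kcal/mol, eight of ten from -0.8 kcal/mol to +0.4 kcal/mol: this step lies inside that span. In the median the class hardly moves, by -0.1 kcal/mol: what matters is the allowance; the barrier at B3LYP-D3(BJ)/def2-SVP of a next step computed alike is estimated by its barrier at B3LYP/def2-SVP with the class's median added, give or take 0.7 kcal/mol: the sum lay that near in eight of ten or more of the steps counted. This step itself: 63.1 kcal/mol at B3LYP/def2-SVP against 63.3 kcal/mol at B3LYP-D3(BJ)/def2-SVP, 0.2 kcal/mol apart; with the median added 63.0 kcal/mol, 0.3 kcal/mol apart: within the allowance; for this one step adding the median widens the miss. This step belongs to the 343 steps counted.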